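One bond has to be made and one has to be broken in `C/[N:3]=[C:9](C)/[CH:4]=[C:1](/c1ncco1)[CH3:2]>>C[NH:3]/[C:9](C)=[CH:4]\[C:1](c1ncco1)=[CH2:2]`: H2-N3 forms and H2-C2 breaks. H2 starts on the methyl carbon C2 and ends on the imine nitrogen N3, and the chain C2-C1-C4-C9-N3 that links these two atoms is five atoms long. The double bonds of the drawing shift along that chain: C1-C4 drops to a single bond and C9-N3 drops to a single bond, and C2-C1 rises to a double bond and C4-C9 rises to a double bond. C2 becomes a methylene end, and N3 carries the former H2 beside its methyl group. The methyl groups on N3 and C9 and the oxazole ring on C1 are drawn alike on both sides. The step drawn here, read from left to right, is a [1,5] sigmatropic shift of hydrogen from a methyl group, cis to the imine carbon and facing the lone pair of nitrogen, to the nitrogen of a 1-azadiene, giving a dienamine.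

The saddle point for this transfer and the minima on both sides were optimised at B3LYP-D3(BJ)/def2-SVP, and every other level discussed here is a single point on those structures. Three questions stand open. How high does the saddle point lie above the reactant? How far does that number differ from one level to the next? And how do reactant and product stand to each other at each level?

What follows is electronic energy at B3LYP-D3(BJ)/def2-SVP in the gas phase, with each barrier counted from the reactant at its lowest located minimum, wherever nothing else is named.

Three other levels are at hand, and each is read against the geometry's own level, with the shifts coming ahead of the barriers themselves. Take first the change of both functional and basis set. With B3LYP-D3(BJ)/def2-SVP as the reference, PBE0-D3(BJ)/def2-TZVP//B3LYP-D3(BJ)/def2-SVP moves the barrier, counted from the reactant at its lowest located minimum, by no more than 0.4 kcal/mol, in electronic energy in the gas phase: the two values count as about the same. Then the basis set stays and the functional changes. With B3LYP-D3(BJ)/def2-SVP as the reference, ωB97X-D/def2-SVP//B3LYP-D3(BJ)/def2-SVP gives a barrier, counted from the reactant at its lowest located minimum, that is 1.5 kcal/mol higher, in electronic energy in the gas phase. Last, that new functional stays and the basis set changes. With B3LYP-D3(BJ)/def2-SVP as the reference, ωB97X-D/def2-TZVP//B3LYP-D3(BJ)/def2-SVP gives a barrier, counted from the reactant at its lowest located minimum, that is 3.3 kcal/mol higher, in electronic energy in the gas phase.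

With the shifts in hand, the barriers themselves can be set side by side for this one saddle point. With the saddle point and the minima on both sides kept as optimised at B3LYP-D3(BJ)/def2-SVP, the barrier in electronic energy above the reactant at its lowest located minimum in the gas phase comes to 23.6 kcal/mol at B3LYP-D3(BJ)/def2-SVP, 23.2 kcal/mol at PBE0-D3(BJ)/def2-TZVP, 25.1 kcal/mol at ωB97X-D/def2-SVP and 26.9 kcal/mol at ωB97X-D/def2-TZVP.

That leaves the balance between the two minima, with H2 on C2 in the one and on N3 in the other. For the geometry's own level, the calculation gives a reaction energy of 0.2 kcal/mol at B3LYP-D3(BJ)/def2-SVP in the gas phase, in electronic energy, between the reactant and the product, each at its lowest located minimum. The first of the single points returns a reaction energy of 1.3 kcal/mol at PBE0-D3(BJ)/def2-TZVP//B3LYP-D3(BJ)/def2-SVP in the gas phase, in electronic energy, between the reactant and the product, each at its lowest located minimum. The second returns a reaction energy of 0.9 kcal/mol at ωB97X-D/def2-SVP//B3LYP-D3(BJ)/def2-SVP in the gas phase, in electronic energy, between the reactant and the product, each at its lowest located minimum, and the third a reaction energy of 2.7 kcal/mol at ωB97X-D/def2-TZVP//B3LYP-D3(BJ)/def2-SVP in the gas phase, in electronic energy, between the reactant and the product, each at its lowest located minimum.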